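`CC(C)/[CH:7]=[S+:4]/[O-:2].Clc1cccc([CH:9]=[CH2:1])c1`

The sulfine carbon C7 carries an isopropyl group and one hydrogen, and it is double-bonded to S4, which bears the formal positive charge and the formally negative oxygen O2. The alkene has a methylene end, C1, and a substituted end, C9, which carries a meta-chlorophenyl ring. The reaction as drawn is `CC(C)/[CH:7]=[S+:4]/[O-:2].Clc1cccc([CH:9]=[CH2:1])c1>>CC(C)[C@H:7]1[S:4][O:2][C@H:9](c2cccc(Cl)c2)[CH2:1]1`. The step drawn here, read from left to right, is a 1,3-dipolar cycloaddition of a sulfine (a thiocarbonyl oxide) to an alkene. Two bonds form, C7-C1 and O2-C9. C7-S4 drops to a single bond, and C1-C9 drops to a single bond. The product is a five-membered ring in which S4 and O2 are joined. In the calculation the transition state is exo, with the reacting atoms in a ring of five.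

The forecaster reasoned that the aryl ring would lower the barrier through conjugation with the forming ring at C9. It thought the meta chlorine would tune this only slightly. It judged that the isopropyl group on C7 would add some cost. The forecaster pictured a polar path with the two new bonds forming unevenly. The forecaster reasoned that exchanging two pi bonds for two sigma bonds should make the step downhill. It judged that the sulfine would have only modest stabilization to give up, and it thought the new five-membered ring should carry no great penalty.

The first question is how high the saddle point lies. What follows is electronic energy at ωB97M-V/def2-TZVP on geometries from B3LYP-D3(BJ)/def2-SVP in the gas phase wherever nothing else is named, with each barrier counted from the separated molecules. The calculation gives a 17.5 kcal/mol barrier in electronic energy above the separated molecules at ωB97M-V/def2-TZVP//B3LYP-D3(BJ)/def2-SVP in the gas phase. The blind forecast of 14.0 kcal/mol for the barrier in electronic energy above the separated molecules at ωB97M-V/def2-TZVP//B3LYP-D3(BJ)/def2-SVP in the gas phase lies 3.5 kcal/mol under the calculated value.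

The electronic barrier is only the start of the account. Turning to the zero-point term, going from electronic energy to electronic energy with zero-point energy at B3LYP-D3(BJ)/def2-SVP in the gas phase raises the barrier, counted from the separated molecules, by 1.3 kcal/mol. The saddle point then shows an 18.8 kcal/mol barrier in electronic energy with zero-point energy above the separated molecules at ωB97M-V/def2-TZVP//B3LYP-D3(BJ)/def2-SVP in the gas phase. For enthalpy, going from electronic energy to enthalpy at B3LYP-D3(BJ)/def2-SVP in the gas phase moves the barrier, counted from the separated molecules, by 0.8 kcal/mol, which counts as about the same. This kind of energy shows an 18.3 kcal/mol barrier in enthalpy above the separated molecules at ωB97M-V/def2-TZVP//B3LYP-D3(BJ)/def2-SVP in the gas phase. For free energy, going from electronic energy to free energy (harmonic, 1 atm) at B3LYP-D3(BJ)/def2-SVP in the gas phase raises the barrier, counted from the separated molecules, by 14.3 kcal/mol. The same saddle point then carries a 31.8 kcal/mol barrier in free energy (harmonic, 1 atm) above the separated molecules at ωB97M-V/def2-TZVP//B3LYP-D3(BJ)/def2-SVP in the gas phase. The treatment of the low modes comes next: going from electronic energy to free energy (low modes after Grimme, 1 atm) at B3LYP-D3(BJ)/def2-SVP in the gas phase raises the barrier, counted from the separated molecules, by 15.6 kcal/mol. Handling them after Grimme yields a 33.1 kcal/mol barrier in free energy (low modes after Grimme, 1 atm) above the separated molecules at ωB97M-V/def2-TZVP//B3LYP-D3(BJ)/def2-SVP in the gas phase.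

The standard state used for dissolved species fixes the concentration of each molecule at the molar reference value, in place of the reference pressure of a gas. On that footing the harmonic treatment yields a 29.9 kcal/mol barrier in free energy (harmonic, 1 M) above the separated molecules at ωB97M-V/def2-TZVP//B3LYP-D3(BJ)/def2-SVP in the gas phase. The Grimme treatment yields a 31.2 kcal/mol barrier in free energy (low modes after Grimme, 1 M) above the separated molecules at ωB97M-V/def2-TZVP//B3LYP-D3(BJ)/def2-SVP in the gas phase.

The step ends with a -27.4 kcal/mol reaction energy in electronic energy between the minima at the two ends of the path at ωB97M-V/def2-TZVP//B3LYP-D3(BJ)/def2-SVP in the gas phase. The path also carries a -32.6 kcal/mol reaction energy in electronic energy between the minima at the two ends of the path at B3LYP-D3(BJ)/def2-SVP in the gas phase. The two sides show a -35.6 kcal/mol reaction energy in electronic energy between the separate, relaxed molecules of the two sides at ωB97M-V/def2-TZVP//B3LYP-D3(BJ)/def2-SVP in the gas phase. For the overall energy change, the blind forecast of -31.0 kcal/mol for the reaction energy in electronic energy between the separate, relaxed molecules of the two sides at ωB97M-V/def2-TZVP//B3LYP-D3(BJ)/def2-SVP in the gas phase lies 4.6 kcal/mol over the calculated value.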